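In `CC(=O)N(C)[C:9]1=[CH:8][C@H:5](C)[O:6][C:3](=O)[CH2:7]1>>CC(=O)N(C)[C:9](/[CH:8]=[CH:5]\C)=[CH2:7].O=[C:3]=[O:6]` two bonds have to break, C7-C3 and C5-O6, and the remaining changes on the drawn structures are changes of bond order between atoms that stay joined. The reactant, `CC(=O)N(C)[C:9]1=[CH:8][C@H:5](C)[O:6][C:3](=O)[CH2:7]1`, is a six-membered ring of five carbons and one oxygen, running C9, C8, C5, O6, C3, C7 and back to C9. C3 is the carbonyl carbon of a ring ester and O6 is its ester oxygen. C5 carries a methyl group and one hydrogen. C7 is a methylene carbon between C3 and C9. C9 carries the amide nitrogen, which also bears a methyl group and an acetyl group. The one carbon-carbon double bond of the ring is C9-C8.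

The two sides of the reaction can now be read against each other. C7-C3 breaks and C7-C9 rises to a double bond, so C7 ends as the methylene end of the diene `[CH2:7]=[C:9](/[CH:8]=[CH:5]\C)N(C)C(C)=O`. C5-O6 breaks and C8-C5 rises to a double bond, so the methyl-bearing C5 stands at the other end of that diene. C9-C8 drops to a single bond and now links the two double bonds, with the amide nitrogen still on C9. O6-C3 rises to a double bond, and C3 leaves with O6 and its carbonyl oxygen as carbon dioxide, `O=C=O`. Every one of the six bonds of the drawn ring is thus touched: two break, three rise to double bonds and one drops to a single bond. How high is the barrier to this step?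

Energies are electronic, at B3LYP-D3(BJ)/def2-SVP; the barrier is counted from the minimum at the reactant end of the path; each number in a solvent rests on single points at the gas-phase geometries and is set against the gas phase; 0.5 kcal/mol or less counts as about the same. For this step the calculation arrives at a barrier of 36.1 kcal/mol in the gas phase. Acetonitrile lowers the barrier by 3.4 kcal/mol in the conductor-like model and lowers it by 2.9 kcal/mol in SMD. Toluene lowers the barrier by 1.8 kcal/mol in the conductor-like model and lowers it by 1.2 kcal/mol in SMD. Of the two solvents in the conductor-like model, acetonitrile gives the lower barrier, by 1.6 kcal/mol. Charges are IAO charges. The labelled atoms are C9, C8, C5, O6, C3 and C7, the ring atoms of the reactant as drawn, and the bonds that change at them are C7-C3 and C5-O6, which break, C7-C9, C8-C5 and O6-C3, which rise to double bonds, and C9-C8, which drops to a single bond. Signs aside, the labelled atoms bear 0.25 e more charge at the transition state than at the reactant end of the path. Of every 100 steps computed alike whose labelled atoms bear over 0.10 e more charge, signs aside, at the transition state, acetonitrile in the conductor-like model lowers the barrier in 64, leaves it about the same in 20 and raises it in 16: this step is one of the 64 with the lower barrier; in SMD acetonitrile lowers this step's barrier.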